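At the reactant end of the path, before any bond has started to change, the whole step stands as drawn: `COC[C@@]1(C(=O)OC)C[C@@H:1]2[CH:3]=[CH:8][C@H:7]1[N:4]=[N:5]2>>COC[C@@]1(C(=O)OC)C[CH:1]=[CH:3][CH:8]=[CH:7]1.[N:5]#[N:4]`. As drawn, from left to right, this step is a retro-Diels-Alder loss of dinitrogen from the bicyclic adduct of an azine and an alkene. Read the reactant, `COC[C@@]1(C(=O)OC)C[C@@H:1]2[CH:3]=[CH:8][C@H:7]1[N:4]=[N:5]2`, atom by atom. It is one bicyclic molecule with two bridgehead carbons, C1 and C7, each carrying one hydrogen. Three bridges of two atoms each run between these carbons. One bridge is the pair of nitrogens: N5 sits on C1, N4 sits on C7, and a double bond joins N5 to N4. Another bridge is the alkene: C3 sits on C1, C8 sits on C7, and a double bond joins C3 to C8. Each of these alkene carbons carries one hydrogen and no other group. The remaining bridge is saturated, with a methylene group on C1 and a quaternary carbon on C7.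

All the substitution of the molecule stands on that quaternary carbon, which bears a methoxymethyl group and a methyl ester group. C7 therefore has a neighbour with four carbons attached, whereas C1 has a plain methylene neighbour, and the two ends of the nitrogen bridge differ as drawn.

Two bonds break in this step: C1-N5 and N4-C7. The nitrogen bridge leaves as one small molecule, `[N:5]#[N:4]`, and the double bond between N5 and N4 becomes the triple bond of dinitrogen. The six carbons left behind are the six-membered carbocycle that was already present in the reactant: C1, C3, C8, C7, the quaternary carbon and the methylene carbon. Its bonds are redrawn. C1-C3 rises to a double bond. C7-C8 rises to a double bond. C8-C3 drops to a single bond.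

The product is `COC[C@]1(C(=O)OC)[CH:7]=[CH:8][CH:3]=[CH:1]C1`, a cyclohexadiene in which C1, C3, C8 and C7 form a chain of two conjugated double bonds. The quaternary carbon keeps its ester and methoxymethyl groups and now stands beside an alkene carbon, C7. The methylene carbon stands beside the other end of the chain, C1. How high is the saddle point between these two ends, and how far have C1-N5 and N4-C7 come there?

A bond's progress is the share made of its change in Wiberg bond order from end to end of the path; the energies, electronic, in the gas phase, at B3LYP-D3(BJ)/def2-SVP, count from the minimum at the reactant end of the path. The barrier comes to 7.0 kcal/mol, the reaction energy to -36.5 kcal/mol. The saddle point has C1-N5 at 1.81 Å (bond order 0.59) and N4-C7 at 1.83 Å (bond order 0.58). At the saddle point the two breaking bonds have come 37% of their way on the mean; its class, 376 steps computed alike, has a median of 39%, with eight of ten from 36% to 42%: this step lies at the lower edge of that span, within a point of its end. Halved at the median of their reaction energies, -35.3 kcal/mol, these steps show a median of 38% at the saddle points of the more downhill half and of 39% in the other half: within a point of each other: in this class the two halves do not part; this step is of the more downhill half. Three classes computed alike, in the order of their median reaction energies, each with that median and with the median of how far the bonds have come at its saddle points: this step's class, 376 steps: -35.3 kcal/mol, 39%; a retro-Diels-Alder loss of carbon dioxide from the bicyclic adduct of a 2-pyrone and an alkene, 246 steps: -9.5 kcal/mol, 54%; an electrocyclic ring opening of a cyclobutenone to a vinylketene, 709 steps: -1.0 kcal/mol, 59%. Within 3 points of the median of this step's class: there lie eight of ten or more of its steps, and so much a next step of the class has to allow for.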